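`CCOC(=O)c1ccc(/[N:2]=[CH:1]/[C:9](C)=[N+:4]=[N-:3])cc1`

Let us put the molecule on the board and read it from the left. An ethyl ester group sits on a benzene ring, and para to that group stands N2. N2 carries the benzene ring and is double-bonded to C1. C1 bears one hydrogen and is joined to C9. C9 bears a methyl group and the diazo unit, with N4 attached to C9 and N3 at the terminus. N4 carries the positive formal charge and N3 the negative one.

Here is the whole change as drawn: `CCOC(=O)c1ccc(/[N:2]=[CH:1]/[C:9](C)=[N+:4]=[N-:3])cc1>>CCOC(=O)c1ccc(-[n:2]2[cH:1][c:9](C)[n:4][n:3]2)cc1`. As drawn, from left to right, this step is a ring closure of an alpha-diazoimine to a 1,2,3-triazole. The chain N2, C1, C9, N4, N3 has five atoms, and the drawing has N2-N3 as the bond that forms. The product holds a five-membered ring, with the benzene ring on N2 and the methyl group on C9.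

So we have three questions for the board. How high is the barrier to closing N2-N3? How far apart in energy do the two ends of the path lie? And how far do those numbers differ from level to level?

The saddle point and the minima on both sides were optimised at B3LYP-D3(BJ)/def2-SVP. Every other level we take up is a single point on those geometries. What follows is electronic energy at B3LYP-D3(BJ)/def2-SVP in the gas phase wherever nothing else is named, with each barrier counted from the minimum at the reactant end of the path.

We begin with the geometry's own level. The calculation gives the step a barrier in electronic energy above the minimum at the reactant end of the path at B3LYP-D3(BJ)/def2-SVP in the gas phase that comes to 6.7 kcal/mol. Beside that barrier we write a reaction energy of -20.2 kcal/mol in electronic energy between the minima at the two ends of the path at B3LYP-D3(BJ)/def2-SVP in the gas phase.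

Now we open a second column on the board for PBE0-D3(BJ)/def2-SVP. The saddle point now shows a barrier in electronic energy above the minimum at the reactant end of the path at PBE0-D3(BJ)/def2-SVP//B3LYP-D3(BJ)/def2-SVP in the gas phase that comes to 7.0 kcal/mol. Under it goes a reaction energy of -25.9 kcal/mol in electronic energy between the minima at the two ends of the path at PBE0-D3(BJ)/def2-SVP//B3LYP-D3(BJ)/def2-SVP in the gas phase. In electronic energy in the gas phase, the change from B3LYP-D3(BJ)/def2-SVP to PBE0-D3(BJ)/def2-SVP//B3LYP-D3(BJ)/def2-SVP moves the barrier, counted from the minimum at the reactant end of the path, by 0.3 kcal/mol, which counts as about the same.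

The third column belongs to B3LYP/6-31G(d). Here the step carries a barrier in electronic energy above the minimum at the reactant end of the path at B3LYP/6-31G(d)//B3LYP-D3(BJ)/def2-SVP in the gas phase that comes to 7.1 kcal/mol. Under it we enter a reaction energy of -19.8 kcal/mol in electronic energy between the minima at the two ends of the path at B3LYP/6-31G(d)//B3LYP-D3(BJ)/def2-SVP in the gas phase. In electronic energy in the gas phase, the change from B3LYP-D3(BJ)/def2-SVP to B3LYP/6-31G(d)//B3LYP-D3(BJ)/def2-SVP moves the barrier, counted from the minimum at the reactant end of the path, by 0.4 kcal/mol, which counts as about the same.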